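The forecaster saw the structures, the bonds that change, the level, the medium and the question. It saw no number of the calculation. I start where it started, with the drawing: `CS(=O)(=O)[N:2]=[N+:5]=[N-:3].C[C:1](C)=[CH:4]CC#N>>CS(=O)(=O)[N:2]1[N:5]=[N:3][C@@H:4](CC#N)[C:1]1(C)C`. As drawn, from left to right, this step is a 1,3-dipolar cycloaddition of an azide to an alkene. Partner A is `CS(=O)(=O)[N:2]=[N+:5]=[N-:3]`, which bears N2, N3 and N5, and partner B is `C[C:1](C)=[CH:4]CC#N`, which bears C1 and C4.

I read the atoms off one by one. N2 carries the sulfonyl group. N5 is the central nitrogen of the azide, and N3 is its free end. C1 carries two methyl groups. C4 carries one hydrogen and the side chain that ends in the cyano group. Two bonds form: N2-C1 and N3-C4. C1-C4 drops to a single bond. N2-N5 drops to a single bond. The product is a ring of five atoms: N2, N5, N3, C4 and C1.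

Now I follow the forecaster. The forecaster reasoned that the sulfonyl group should pull electron density out of the azide. It reasoned that the filled orbital of the alkene should then donate into the empty orbital of the azide. The forecaster expected that interaction to be strongest at C4 and at N3. So N3-C4 should be the shorter forming bond at the transition state. The forecaster thought that the two methyl groups on C1 should keep N2-C1 stretched.

Then the barrier. The forecaster argued that bringing two molecules together should carry a penalty in free energy. It judged that the sulfonyl group should help the step. It guessed one value for the barrier.

Then the look of the saddle point. The forecaster reasoned that both partners should still be distant from the shape of the product there. It concluded that the transition state should be early and should lie closer to the separated reactants.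

Now I turn to the calculation. I take the geometry bond by bond. The optimised structure has N2-C1 measuring 2.21 Å at the transition state. The forecast of 2.50 Å for N2-C1 was 0.29 Å too long. The saddle point also holds N3-C4 measuring 2.13 Å. The forecast of 2.10 Å for N3-C4 was 0.03 Å too short, which counts as a hit. Then I look at the closed ring, with N2-C1 measuring 1.49 Å at the product end of the path and N3-C4 measuring 1.49 Å.

How far have the bonds come? By bond order is meant the Wiberg bond order in the IAO basis, by charge the IAO charge, at B3LYP-D3(BJ)/def2-SVP. I write down a bond order of 0.25 for N2-C1 at the transition state and a bond order of 0.37 for N3-C4. Inside the partners I read a bond order of 1.38 for N2-N5, a bond order of 2.09 for N5-N3 and a bond order of 1.48 for C1-C4. N2-C1 has covered 27% of the way to its product bond order, and N3-C4 has covered 38% of the way to its product bond order. The two forming bonds have made 33% of their change in bond order on average. The blind forecast that the transition state would be early holds: this is an early transition state.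

Next I follow the charge. Partner A has taken up 0.16 e of charge at the transition state, and partner B has given up 0.16 e of charge at the transition state. I compare the two frontier gaps. The gap from the HOMO of partner B to the LUMO of partner A at B3LYP-D3(BJ)/def2-SVP, 5.0 eV, is smaller than the gap from the HOMO of partner A to the LUMO of partner B at B3LYP-D3(BJ)/def2-SVP, 8.1 eV.

Only now do I need energies. What follows is free energy (low modes after Grimme, 1 M) at ωB97M-V/def2-TZVP on geometries from B3LYP-D3(BJ)/def2-SVP in the gas phase, with each barrier counted from the separated molecules, wherever nothing else is named. I begin with what the shapes cost. The electronic distortion energy of partner A at B3LYP-D3(BJ)/def2-SVP in the gas phase, 27.1 kcal/mol, is larger than that of partner B, 9.0 kcal/mol. Against that distortion stands an electronic interaction energy of -27.9 kcal/mol between the two distorted partners at the transition state at B3LYP-D3(BJ)/def2-SVP in the gas phase. What does the path look like? The path has a single stage. Across the whole step I note a -13.7 kcal/mol reaction energy in free energy (low modes after Grimme, 1 M) between the separate, relaxed molecules of the two sides at ωB97M-V/def2-TZVP//B3LYP-D3(BJ)/def2-SVP in the gas phase. I write down a barrier of 8.1 kcal/mol in electronic energy above the separated molecules at B3LYP-D3(BJ)/def2-SVP in the gas phase. Then comes the number I came for: the step has a barrier of 30.1 kcal/mol in free energy (low modes after Grimme, 1 M) above the separated molecules at ωB97M-V/def2-TZVP//B3LYP-D3(BJ)/def2-SVP in the gas phase. The blind forecast of 28.0 kcal/mol for the barrier in free energy (low modes after Grimme, 1 M) above the separated molecules at ωB97M-V/def2-TZVP//B3LYP-D3(BJ)/def2-SVP in the gas phase was 2.1 kcal/mol too low.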